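The reactant `Fc1ccccc1[C:4](=[O:1])[SiH3:6]` has three groups on the carbonyl carbon C4: the doubly bonded O1, a silyl group attached through Si6, and a benzene ring with a fluorine atom ortho to C4. Beyond C4, Si6 bears three hydrogens and nothing else. The product is `Fc1ccccc1[C:4][O:1][SiH3:6]`. The step drawn here, read from left to right, is a 1,2-shift of silicon from carbon to oxygen in an acylsilane.

The two structures are neutral isomers, and each side of the step is a single molecule. The reactant is an acylsilane in which silicon sits directly on the carbonyl carbon, and O1 is a terminal oxygen with no bond to silicon. The product is a siloxycarbene bearing the fluorinated ring on its carbene carbon. One bond is new on the product side: Si6-O1 forms. One bond is gone: Si6-C4 breaks. C4-O1 drops to a single bond. O1 then joins C4 and Si6 through two single bonds, which places oxygen between carbon and silicon. C4 is drawn with two bonds, to O1 and to the ring, with no hydrogen and no formal charge.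

The class is one in which one molecule becomes another; the two reaction energies told here are taken between the reactant and the product, each at its lowest located minimum, as the product side's energy less the reactant side's; energies, geometries and harmonic frequencies alike come from B3LYP-D3(BJ)/def2-SVP, gas phase. The correction of this step is -0.4 kcal/mol: its reaction energy is 34.7 kcal/mol in electronic energy and 34.3 kcal/mol with zero-point energy. Every vibration keeps some energy even at absolute zero, its zero-point energy; as many molecules leave as entered, and what changes is how stiff the vibrations are. Whatever the class, over 14,077 computed steps in which one molecule becomes another, the largest with 26 non-hydrogen atoms, the corrections have their median at 0.0 kcal/mol; -0.9 kcal/mol to +1.8 kcal/mol holds four in five; where no class is known, nothing is added to the electronic reaction energy; keep a margin of 1.8 kcal/mol. Set apart as this class, 105 counted steps show a median correction of -0.7 kcal/mol, with -0.9 kcal/mol to -0.3 kcal/mol for four in five; the step told here stands inside that range. The class's rule gives a further step's reaction energy with zero-point energy as its electronic reaction energy less 0.7 kcal/mol, give or take 0.4 kcal/mol, that range's farthest reach from its median; such a margin covers the correction alone and says nothing of how accurate either reaction energy is. Worked on this step, the rule by the count of molecules keeps 34.7 kcal/mol; computed: 34.3 kcal/mol; 0.4 kcal/mol apart, inside the count's margin of 1.8 kcal/mol. By the class's median, 34.7 kcal/mol less 0.7 kcal/mol, the estimate for this step is 34.0 kcal/mol: a gap of 0.3 kcal/mol to the computed 34.3 kcal/mol, inside the class's margin of 0.4 kcal/mol; here the class's rule comes nearer.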